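`COC(OC)[C:4]#[N+:7][N-:2]/[C:5](C)=[N:8]/C1CC1`

How high is the barrier of this step, and how does the number depend on the level of theory?

The one bond to be made is C4-N8, and no bond has to break outright in `COC(OC)[C:4]#[N+:7][N-:2]/[C:5](C)=[N:8]/C1CC1>>COC(OC)[c:4]1[n:7][n:2][c:5](C)[n:8]1C1CC1`. In the reactant the five atoms C4, N7, N2, C5 and N8 form an open chain. C4 is triple-bonded to N7, N7 carries the positive formal charge, N2 carries the negative one, N2 is singly bonded to C5, and C5 is double-bonded to N8. The ends of the chain are C4, which bears the dimethoxymethyl group, and N8, which bears the cyclopropyl group, while C5 keeps its methyl group. Joining C4 to N8 closes the chain. In the drawn ring, C5-N8 drops to a single bond, N2-C5 gains double-bond character, and C4-N7 stops being a triple bond. The product is a five-membered ring of two carbons and three nitrogens, and it carries no formal charge.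

As drawn, from left to right, this step is a ring closure of an N-imidoyl nitrile imine to a 4H-1,2,4-triazole.

How high is the saddle point between the open chain and the ring? Does its height change when the energy method changes and the structures stay fixed? What energy separates the two ends of the path?

What follows is electronic energy at ωB97M-V/def2-TZVP on geometries from B3LYP-D3(BJ)/def2-SVP in the gas phase, with each barrier counted from the reactant at its lowest located minimum, wherever nothing else is named. Closing C4-N8 takes a 4.5 kcal/mol barrier at ωB97M-V/def2-TZVP//B3LYP-D3(BJ)/def2-SVP in the gas phase, in electronic energy, above the reactant at its lowest located minimum.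

Now the same structures go through the other energy methods. Keeping the structures of the saddle point and of the minima on both sides as B3LYP-D3(BJ)/def2-SVP gave them, the barrier in electronic energy above the reactant at its lowest located minimum in the gas phase is 5.9 kcal/mol at B3LYP-D3(BJ)/def2-SVP, 6.2 kcal/mol at M06-2X/6-311+G(d,p), 6.1 kcal/mol at M06-2X/6-31G(d), 6.9 kcal/mol at M06-2X/def2-TZVP and 4.5 kcal/mol at ωB97M-V/def2-TZVP. Going from B3LYP-D3(BJ)/def2-SVP to M06-2X/6-311+G(d,p)//B3LYP-D3(BJ)/def2-SVP, in electronic energy in the gas phase, moves the barrier, counted from the reactant at its lowest located minimum, by 0.3 kcal/mol: the two values count as about the same. Next, going from B3LYP-D3(BJ)/def2-SVP to M06-2X/6-31G(d)//B3LYP-D3(BJ)/def2-SVP, in electronic energy in the gas phase, moves the barrier, counted from the reactant at its lowest located minimum, by 0.2 kcal/mol: the two values count as about the same.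

That leaves the end of the path. The step has a -51.1 kcal/mol reaction energy at B3LYP-D3(BJ)/def2-SVP in the gas phase, in electronic energy, between the minima at the two ends of the path. It also has a -59.6 kcal/mol reaction energy at ωB97M-V/def2-TZVP//B3LYP-D3(BJ)/def2-SVP in the gas phase, in electronic energy, between the minima at the two ends of the path.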